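`CO[c:2]1[cH:3][cH:8]o[cH:6]1.C1CC1[CH:9]=[O:7]>>CO[C:2]1=[CH:3][C@H:8]2O[C@@H:6]1[C@H:9](C1CC1)[O:7]2`

`N#C[c:2]1[cH:3][cH:8]o[cH:6]1.C1CC1[CH:9]=[O:7]>>N#C[C:2]1=[CH:3][C@H:8]2O[C@@H:6]1[C@H:9](C1CC1)[O:7]2`

Taken from left to right as drawn, the one reaction is a hetero-Diels-Alder reaction of a diene with a heterodienophile and so is the other.

Both reactions start from the same partner on the left-hand side, cyclopropanecarbaldehyde, with its C9-O7 double bond and the cyclopropyl group on C9. The other partner in both is a furan ring carrying one group. Going round that ring, the carbons run C6, C2, C3, C8, and the ring oxygen joins C8 back to C6. In the methoxy member the group on the furan is a methoxy group; in the cyano member it is a cyano group. Nothing else differs between the two members.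

On the right-hand side, each member has one bridged bicyclic molecule. C6 and C8 are the bridgeheads, linked three ways: through the ring oxygen, through C2 and C3, and through C9 and O7. Two bonds are new: C6-C9 and C8-O7. C9-O7 drops to a single bond, as do C6-C2 and C3-C8, while C2-C3 rises to a double bond. The changed group sits on C2 on both sides. C2 is itself an atom whose bonds change, and it stands next to C6, which takes the new bond to C9; C8 lies two bonds away, past C3.

Neither the kind of energy nor the medium changes: each number is an electronic reaction energy in the gas phase; reactants and products keep the structures optimised at B3LYP-D3(BJ)/def2-SVP, at whichever level their energy is computed; lower means more negative or less positive, and a lower member is named only where the two differ by more than 1.0 kcal/mol; both reaction energies are defined alike: the difference between the separate, relaxed molecules of the two sides, with the left-hand side subtracted.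

The methoxy member's reaction energy at M06-2X/def2-TZVP amounts to 0.3 kcal/mol, the cyano member's to 6.4 kcal/mol: the methoxy member is lower in reaction energy by 6.1 kcal/mol.

At ωB97M-V/def2-TZVP, -1.5 kcal/mol is computed as the reaction energy of the methoxy member, 4.6 kcal/mol as that of the cyano member; the difference comes to 6.1 kcal/mol, and the lower value belongs to the methoxy member.

Subtracting the methoxy member's reaction energy from the cyano member's gives the energy of a formal exchange: the cyano member's reaction forwards, the methoxy member's backwards.

Putting ωB97M-V/def2-TZVP in place of M06-2X/def2-TZVP shifts the methoxy member's reaction energy by -1.8 kcal/mol and the cyano member's by -1.8 kcal/mol: the difference stays at +6.1 kcal/mol, the same to the tenth.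

The count for this class covers 527 pairs built from 530 reactions: signs aside, the median is 0.7 kcal/mol for a reaction energy's shift and 0.2 kcal/mol for a difference's change, and 0.5 kcal/mol bounds the change in eight pairs out of ten; a lower member can be named at M06-2X/def2-TZVP in 373 pairs: at ωB97M-V/def2-TZVP the same member is lower in 354, the other in none, and the call is too close in 19; this pair is part of that count.

Looking ahead to the next pair of this class, no correction is applied: the difference at M06-2X/def2-TZVP is taken over at ωB97M-V/def2-TZVP, and eight times out of ten that misses by 0.5 kcal/mol or less; the ranking is kept in 354 of 373 ranked pairs; one reaction energy alone shifts by 0.7 kcal/mol in the median, at least double the 0.2 kcal/mol of a difference; the 0.5 kcal/mol reflects how the differences scatter, not how accurate either level is.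

The rule holds exactly here: the difference is the same to the tenth at both settings; and the methoxy member keeps the lower reaction energy from M06-2X/def2-TZVP to ωB97M-V/def2-TZVP.

How often such an estimate holds was counted on some computed cases of the class; for further cases it may hold less often.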